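`[H]/N=[C:4](/[CH3:5])[CH:2](C)[CH:8]=O`

What has to be made and broken here: C5-C8, C2-C8, C5-C4? You read the answer off the reaction as drawn: `[H]/N=[C:4](/[CH3:5])[CH:2](C)[CH:8]=O>>C[CH:2]=[C:4]=N.O=[CH:8][CH3:5]`. In this step a carbon-carbon bond forms, two carbon-carbon bonds break and a carbon-carbon single bond becomes a double bond; the steps of its class, steps that start from one molecule, taken from two public data sets and computed anew, all share this pattern of bonds between the same elements. Membership goes by the changing bonds and by which of them share an atom, not by what else the molecule bears; the largest member has 10 non-hydrogen atoms.

Now to the step itself. Look at the reactant, `[H]/N=[C:4](/[CH3:5])[CH:2](C)[CH:8]=O`: you have one open chain of four carbons, running C8, C2, C4, C5. What does each of them bear? C8 is an aldehyde carbon, with a double bond to oxygen and one hydrogen. C2 bears one hydrogen and a methyl group, and that methyl carbon stands outside the reacting set. C4 is an imine carbon, with a double bond to a nitrogen that carries one hydrogen. C5 is the methyl carbon at the end of the chain, bonded to C4. Is any atom drawn with a formal charge? None is. Which atoms react? These four carbons, and at the saddle point they form a ring of four atoms. What changes among them? C5-C8 forms. C2-C8 breaks. C5-C4 breaks. C2-C4 rises to a double bond. What do you get? One molecule gives two. `C[CH:2]=[C:4]=N` is a ketenimine, in which C4 now carries two double bonds, one to C2 and one to nitrogen. `O=[CH:8][CH3:5]` is ethanal, in which C8 now bears C5 as its methyl group.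

Both barriers count from the minimum at the reactant end of the path, at B3LYP-D3(BJ)/def2-SVP, with geometries and harmonic frequencies of that level, as an ideal gas at 298.15 K and 1 atm; in this class one molecule passes through the saddle point. The Gibbs free energy of activation is the electronic barrier plus the changes in zero-point energy and thermal enthalpy, plus the entropy term, which is minus the temperature times the change in entropy. This step's barrier: 91.6 kcal/mol in electronic energy, 88.4 kcal/mol in free energy; the correction is -3.2 kcal/mol. In the 406 steps counted for this class the median correction is -2.1 kcal/mol, four in five from -3.5 kcal/mol to -1.0 kcal/mol; this step's correction lies inside that range. With 2.1 kcal/mol taken off, the electronic barrier met the barrier in free energy within 1.4 kcal/mol in at least four of five counted steps; the same serves for a further step of the class. Here: 91.6 kcal/mol less 2.1 kcal/mol leaves 89.5 kcal/mol, against 88.4 kcal/mol computed: 1.1 kcal/mol apart, inside the margin.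

How often such an estimate holds was counted on some computed cases of the class; for further cases it may hold less often.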